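The bonds to be made and broken stand in the labelled reaction `C[C@H:1]1C[N:5]1[CH2:6]C#N>>C[C:1]1=[N+:5]([CH-:6]C#N)C1.[H][H]`: H1-H6 forms, and C6-H6 and C1-H1 break. Sorted by what happens to the bonds, this step stands with steps that start from one molecule, from two public data sets, recomputed alike, in which likewise a hydrogen-hydrogen bond forms, two carbon-hydrogen bonds break and a carbon-nitrogen single bond becomes a double bond. For the class it counts which bonds change and which of them share an atom, nothing else in the molecule; no member has more than 7 non-hydrogen atoms. The reactant `C[C@H:1]1C[N:5]1[CH2:6]C#N` is an aziridine, a saturated three-membered ring of C1, N5 and one unlabelled methylene carbon. C1 is a stereocentre: besides its two ring bonds it carries a methyl group and H1. N5, the ring nitrogen, bears no hydrogen; its third bond goes to C6, a methylene carbon outside the ring that carries H6, a second hydrogen and the cyano group. C1 and C6 are each bonded to N5 and not to each other, so the two departing hydrogens start on different carbons, on either side of the nitrogen, linked through the chain C6, N5, C1. In the product `C[C:1]1=[N+:5]([CH-:6]C#N)C1`, C1-N5 is a double bond inside the ring, and C1 bears the methyl group and no hydrogen, which ends its status as a stereocentre. N5 carries a formal positive charge, and C6 carries a formal negative charge with one hydrogen and the cyano group. The second product, `[H][H]`, is molecular hydrogen. Geometries from B3LYP-D3(BJ)/def2-SVP; on them electronic energies in the gas phase, barriers from the minimum at the reactant end of the path. This step's barrier is 74.9 kcal/mol at B3LYP-D3(BJ)/def2-SVP and 85.8 kcal/mol at ωB97M-V/def2-TZVP: it moves by +10.9 kcal/mol. The 49 steps of its class computed alike show +8.4 kcal/mol in the median for that change, eight of ten between +6.3 kcal/mol and +10.4 kcal/mol: this step lies over the upper end of that span. What carries over to a next step computed alike is the barrier at B3LYP-D3(BJ)/def2-SVP plus the class's median, with an allowance of 2.1 kcal/mol, as an estimate of the barrier at ωB97M-V/def2-TZVP: it held in eight of ten or more of these steps. This step's own barriers, 74.9 kcal/mol at B3LYP-D3(BJ)/def2-SVP and 85.8 kcal/mol at ωB97M-V/def2-TZVP, differ by 10.9 kcal/mol; adding the median gives 83.3 kcal/mol and leaves 2.5 kcal/mol: outside the allowance. This step belongs to the 49 steps counted.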